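Let us put the step on the board: `CS/[CH:7]=[CH:9]/[CH:4]=[CH2:6].FC[CH:8]=[O:3]>>CS[C@@H:7]1[CH:9]=[CH:4][CH2:6][O:3][C@@H:8]1CF`. On the left, C7 carries the methylthio group and is one end of the diene, and C6 is the methylene end. In the aldehyde, C8 carries the fluoromethyl group and O3 is the carbonyl oxygen. The step drawn here, read from left to right, is a hetero-Diels-Alder reaction of a diene with a heterodienophile. We draw C7-C8 and C6-O3 as they form, and a six-membered ring closes. C9-C4 rises to a double bond, and C8-O3, C7-C9 and C4-C6 each drop to a single bond. The saddle point we are looking at is the endo one, and its reacting atoms form a ring of six atoms.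

How high should this climb be? The forecaster reasoned that a carbonyl was a poor partner for a diene. It reasoned that the sulfur donor and the fluorine acceptor would lower the barrier somewhat. And where should the step end? The forecaster thought that the new sigma bonds would outweigh the pi bonds lost. It reasoned that the strong carbonyl pi bond would keep the release of energy below that of all-carbon cases.

Before any number we agree on the setting, unless another is named: electronic energy, ωB97M-V/def2-TZVP//B3LYP-D3(BJ)/def2-SVP, the gas phase, with a barrier measured from the separated molecules. For the climb, the calculation gives a barrier of 24.1 kcal/mol at ωB97M-V/def2-TZVP//B3LYP-D3(BJ)/def2-SVP in the gas phase, in electronic energy, above the separated molecules. The blind forecast of 22.0 kcal/mol for the barrier in electronic energy above the separated molecules at ωB97M-V/def2-TZVP//B3LYP-D3(BJ)/def2-SVP in the gas phase was 2.1 kcal/mol too low.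

Now the starting point. Two partners can also form a complex, and that minimum is a zero of its own. This second count comes to a barrier of 29.7 kcal/mol at ωB97M-V/def2-TZVP//B3LYP-D3(BJ)/def2-SVP in the gas phase, in electronic energy, above the complex of the two partners. We can compare the two zeros at the level of the geometries as well. Counted from the complex of the two partners the barrier in electronic energy at B3LYP-D3(BJ)/def2-SVP in the gas phase is 8.4 kcal/mol higher than counted from the separated molecules. Keep basis-set superposition in mind: with a double-zeta basis, partners that sit close use each other's basis functions, so the complex and the saddle point both come out a few kcal/mol too low relative to the separated molecules.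

Next we keep the structures and change the method. Keeping the structures of the saddle point and of the minima on both sides as B3LYP-D3(BJ)/def2-SVP gave them, the barrier in electronic energy above the separated molecules in the gas phase is 17.3 kcal/mol at B3LYP-D3(BJ)/def2-SVP, 23.2 kcal/mol at B3LYP-D3(BJ)/def2-TZVP, 23.5 kcal/mol at M06-2X/def2-TZVP, 15.3 kcal/mol at PBE0-D3(BJ)/def2-SVP and 24.1 kcal/mol at ωB97M-V/def2-TZVP. Taking the shifts one at a time, going from B3LYP-D3(BJ)/def2-SVP to B3LYP-D3(BJ)/def2-TZVP//B3LYP-D3(BJ)/def2-SVP, in electronic energy in the gas phase, raises the barrier, counted from the separated molecules, by 5.9 kcal/mol. Likewise, going from B3LYP-D3(BJ)/def2-SVP to M06-2X/def2-TZVP//B3LYP-D3(BJ)/def2-SVP, in electronic energy in the gas phase, raises the barrier, counted from the separated molecules, by 6.2 kcal/mol. In the other direction, going from B3LYP-D3(BJ)/def2-SVP to PBE0-D3(BJ)/def2-SVP//B3LYP-D3(BJ)/def2-SVP, in electronic energy in the gas phase, lowers the barrier, counted from the separated molecules, by 2.0 kcal/mol.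

That leaves the far end of the step. The step closes with a -28.0 kcal/mol reaction energy at ωB97M-V/def2-TZVP//B3LYP-D3(BJ)/def2-SVP in the gas phase, in electronic energy, between the separate, relaxed molecules of the two sides. The blind forecast of -20.0 kcal/mol for the reaction energy in electronic energy between the separate, relaxed molecules of the two sides at ωB97M-V/def2-TZVP//B3LYP-D3(BJ)/def2-SVP in the gas phase was 8.0 kcal/mol too high. The path spans a -18.2 kcal/mol reaction energy at ωB97M-V/def2-TZVP//B3LYP-D3(BJ)/def2-SVP in the gas phase, in electronic energy, between the minima at the two ends of the path. The same path carries a -15.8 kcal/mol reaction energy at B3LYP-D3(BJ)/def2-SVP in the gas phase, in electronic energy, between the minima at the two ends of the path.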